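Two bonds have to be made in `C[C:2]#[N+:1][CH2-:5].C/[CH:4]=[CH:9]/C1CCC1>>C[C:2]1=[N:1][CH2:5][C@@H:9](C2CCC2)[C@@H:4]1C`: C2-C4 and C5-C9. No bond has to be broken, N1-C2 drops from a triple to a double bond, and C4-C9 drops to a single bond. One partner brings the carbon C2 with its methyl group and the methylene end C5; the other brings the alkene carbons C4, with a methyl group, and C9, with a cyclobutyl ring. As drawn, from left to right, this step is a 1,3-dipolar cycloaddition of a nitrile ylide to an alkene. The product `CC1=NC[C@@H](C2CCC2)[C@@H]1C` has a five-membered ring with one nitrogen atom, and the cyclobutyl ring stands on it as a substituent.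

The saddle point and the minima on both sides were optimised at B3LYP-D3(BJ)/def2-SVP; every other level named here is a single point on those geometries. How high is the barrier at the level of the geometry? What do the other levels give for this saddle point, and how far does each number stand from that of the geometry's own level? Energies are given in electronic energy at B3LYP-D3(BJ)/def2-SVP in the gas phase and a barrier is counted from the separated molecules, unless something else is named.

For the climb to this saddle point the calculation gives a barrier of 5.3 kcal/mol at B3LYP-D3(BJ)/def2-SVP in the gas phase, in electronic energy, above the separated molecules. A single point on these structures yields a barrier of 12.2 kcal/mol at B3LYP/6-31G(d)//B3LYP-D3(BJ)/def2-SVP in the gas phase, in electronic energy, above the separated molecules. The next single point brings a barrier of 7.3 kcal/mol at B3LYP-D3(BJ)/def2-TZVP//B3LYP-D3(BJ)/def2-SVP in the gas phase, in electronic energy, above the separated molecules. Another one delivers a barrier of 7.3 kcal/mol at M06-2X/6-311+G(d,p)//B3LYP-D3(BJ)/def2-SVP in the gas phase, in electronic energy, above the separated molecules. The remaining two single points give a barrier of 8.3 kcal/mol at ωB97M-V/def2-TZVP//B3LYP-D3(BJ)/def2-SVP in the gas phase, in electronic energy, above the separated molecules and a barrier of 9.3 kcal/mol at ωB97X-D/def2-TZVP//B3LYP-D3(BJ)/def2-SVP in the gas phase, in electronic energy, above the separated molecules.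

Now the reaction energies, taken from the minima on both sides of the step. The step itself carries a -70.4 kcal/mol reaction energy at B3LYP-D3(BJ)/def2-SVP in the gas phase, in electronic energy, between the separate, relaxed molecules of the two sides. The single points on these minima give a -65.0 kcal/mol reaction energy at B3LYP/6-31G(d)//B3LYP-D3(BJ)/def2-SVP in the gas phase, in electronic energy, between the separate, relaxed molecules of the two sides and a -65.4 kcal/mol reaction energy at B3LYP-D3(BJ)/def2-TZVP//B3LYP-D3(BJ)/def2-SVP in the gas phase, in electronic energy, between the separate, relaxed molecules of the two sides. The next pair gives a -76.1 kcal/mol reaction energy at M06-2X/6-311+G(d,p)//B3LYP-D3(BJ)/def2-SVP in the gas phase, in electronic energy, between the separate, relaxed molecules of the two sides and a -77.4 kcal/mol reaction energy at ωB97M-V/def2-TZVP//B3LYP-D3(BJ)/def2-SVP in the gas phase, in electronic energy, between the separate, relaxed molecules of the two sides. The remaining single point comes to a -76.1 kcal/mol reaction energy at ωB97X-D/def2-TZVP//B3LYP-D3(BJ)/def2-SVP in the gas phase, in electronic energy, between the separate, relaxed molecules of the two sides.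

That leaves the distance between each barrier and the one at the level of the geometry, taken in the order used for the barriers. With B3LYP-D3(BJ)/def2-SVP as the reference, B3LYP/6-31G(d)//B3LYP-D3(BJ)/def2-SVP gives a barrier, counted from the separated molecules, that is 6.9 kcal/mol higher, in electronic energy in the gas phase. For the next single point, with B3LYP-D3(BJ)/def2-SVP as the reference, B3LYP-D3(BJ)/def2-TZVP//B3LYP-D3(BJ)/def2-SVP gives a barrier, counted from the separated molecules, that is 2.0 kcal/mol higher, in electronic energy in the gas phase. Then, with B3LYP-D3(BJ)/def2-SVP as the reference, M06-2X/6-311+G(d,p)//B3LYP-D3(BJ)/def2-SVP gives a barrier, counted from the separated molecules, that is 2.0 kcal/mol higher, in electronic energy in the gas phase. Next in line, with B3LYP-D3(BJ)/def2-SVP as the reference, ωB97M-V/def2-TZVP//B3LYP-D3(BJ)/def2-SVP gives a barrier, counted from the separated molecules, that is 3.0 kcal/mol higher, in electronic energy in the gas phase. Finally, with B3LYP-D3(BJ)/def2-SVP as the reference, ωB97X-D/def2-TZVP//B3LYP-D3(BJ)/def2-SVP gives a barrier, counted from the separated molecules, that is 4.0 kcal/mol higher, in electronic energy in the gas phase.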